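`CC[CH:1](CC)[CH2:9][S@+:4](C)[CH2-:8]`

Which bonds change when this sulfonium ylide reacts, and how is the barrier of its step to be read? The sulfur S4 carries the formal positive charge and three carbon groups: a methyl group, the methylene end C8 with the formal negative charge, and the methylene carbon C9. As drawn, S4 is a stereocentre. C9 is joined to C1, which bears two ethyl groups and one hydrogen, H1. The reaction is `CC[CH:1](CC)[CH2:9][S@+:4](C)[CH2-:8]>>C[S:4][CH3:8].CC[C:1](CC)=[CH2:9]`. The step drawn here, read from left to right, is an alpha',beta elimination of a free sulfonium ylide over five centres, the ylide carbon taking the beta hydrogen, giving an alkene and a sulfide. One bond forms, C8-H1, and two bonds break, C1-H1 and C9-S4. C1-C9 rises to a double bond. The products are the sulfide `C[S:4][CH3:8]` and the alkene `[CH2:9]=[C:1](CC)CC`. In the sulfide, C8 is now a methyl carbon bearing the former H1, and S4 is a neutral sulfur with two methyl groups and no stereocentre. The alkene has C9 as its methylene end.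

In this class one molecule passes through the saddle point; level, geometries and harmonic frequencies: B3LYP-D3(BJ)/def2-SVP; an ideal gas, 298.15 K, 1 atm; barriers count from the reactant at its lowest located minimum. A Gibbs free energy of activation adds to the electronic barrier the changes in zero-point energy, thermal enthalpy and, times minus the temperature, entropy. A correction of -1.3 kcal/mol leads from this step's barrier of 10.9 kcal/mol in electronic energy to 9.6 kcal/mol in free energy. The corrections of 62 counted steps of the class have a median of -1.9 kcal/mol; four fifths lie from -2.4 kcal/mol to -1.3 kcal/mol; the step told here lies at the upper end of that range. Expect a further step's barrier in free energy to be its electronic barrier less 1.9 kcal/mol, with a margin of 0.6 kcal/mol, as in at least four of five counted steps of the class. Here: 10.9 kcal/mol less 1.9 kcal/mol leaves 9.0 kcal/mol, against 9.6 kcal/mol computed: 0.6 kcal/mol apart, inside the margin. With the geometries unchanged, a better level, ωB97M-V/def2-TZVP, gives this step an electronic barrier of 19.8 kcal/mol.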